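Which bonds have to be made and broken in `C1CC1[N+:9](=[CH2:8])[O-:6].C[CH:2]=[S:7]>>C[C@@H:2]1[O:6][N:9](C2CC2)[CH2:8][S:7]1`, and how is its reaction energy corrected?

Two bonds have to be made, C8-S7 and O6-C2, and no bond breaks outright. As drawn, from left to right, this step is a 1,3-dipolar cycloaddition of a nitrone to a thiocarbonyl group. The nitrone `[CH2:8]=[N+:9]([O-:6])C1CC1` brings two reacting ends, the methylene carbon C8 and the oxygen O6, with N9 between them. N9 carries the formal positive charge and O6 the formal negative one, and a cyclopropyl group stands on N9. The partner `C[CH:2]=[S:7]` brings the double bond between C2 and S7, and C2 carries a methyl group and one hydrogen. On the product side stands one molecule, `C[C@@H:2]1[O:6][N:9](C2CC2)[CH2:8][S:7]1`, with a five-membered ring of C2, O6, N9, C8 and S7. C8-N9 drops to a single bond, and S7-C2 drops to a single bond. The formal charges on N9 and O6 are gone, and C2 is a stereocentre as drawn.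

The two reaction energies told here are taken between the separate, relaxed molecules of the two sides, as the product side's energy less the reactant side's; the class is one in which two molecules become one; everything here is at B3LYP-D3(BJ)/def2-SVP in the gas phase, the geometries and harmonic frequencies too. For this step the calculation gives a reaction energy of -30.8 kcal/mol in electronic energy and of -26.9 kcal/mol with zero-point energy: its correction is +3.9 kcal/mol. Every vibration keeps some energy even at absolute zero, its zero-point energy; two molecules end as one, so free motion has turned into further vibrations, and the product side holds more zero-point energy. Whatever the class, over 22,029 computed steps in which two molecules become one, the largest with 28 non-hydrogen atoms, the median correction is +4.5 kcal/mol, four in five from +3.4 kcal/mol to +5.6 kcal/mol; a step of an unknown class can go by this: add 4.5 kcal/mol to its electronic reaction energy, give or take 1.1 kcal/mol. That margin comes from the classes counted, most of them cycloadditions, and holds less often outside them. In this one class 40 steps are counted: median correction +3.5 kcal/mol, four fifths of them between +2.9 kcal/mol and +4.0 kcal/mol; this step lies inside that range. For a further step of the class: add 3.5 kcal/mol to its electronic reaction energy to obtain the one with zero-point energy; margin 0.6 kcal/mol, as far as that range reaches from the median; what the margin covers is the correction's spread, not the error of a reaction energy. The coarser rule, worked on this step, gives -26.3 kcal/mol where the calculation has -26.9 kcal/mol: 0.6 kcal/mol apart, inside the coarser rule's margin of 1.1 kcal/mol. The class's rule on this step: -30.8 kcal/mol plus 3.5 kcal/mol gives -27.3 kcal/mol, 0.4 kcal/mol from the computed -26.9 kcal/mol, inside the class's margin of 0.6 kcal/mol; the nearer estimate is the class's.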